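`Brc1ccc([S@:2]([S:1][CH3:6])=[O:8])cc1>>[CH2:6]=[S:1].Brc1ccc([S:2][OH:8])cc1`

`c1coc([S@@:2]([S:1][CH3:6])=[O:8])c1>>[CH2:6]=[S:1].c1coc([S:2][OH:8])c1`

One class holds both reactions shown: taken from left to right as drawn, either one is a syn elimination of a thiosulfinate over five centres, giving a thiocarbonyl compound and a sulfenic acid.

One group separates the two structures: the 4-bromophenyl member has a 4-bromophenyl group on S2 where the 2-furyl member has a 2-furyl group. In the 4-bromophenyl group, the bromine stands on the ring carbon opposite the one bonded to S2; in the 2-furyl group, S2 is bonded to a ring carbon next to the ring oxygen. On the left-hand side of each reaction stands one molecule, the thiosulfinate, in which S2 carries O8 and is bonded to S1, and S1 carries the methyl carbon C6, one of whose hydrogens is H6. On the right-hand side stand two molecules: the thiocarbonyl compound, made up of C6, S1 and the two remaining hydrogens, and the sulfenic acid, in which S2 is bonded to O8 and O8 to the former H6. In both reactions, the H6-O8 bond forms, while the H6-C6 bond and the S1-S2 bond break. C6-S1 rises to a double bond, and S2-O8 drops to a single bond. The changed group is bonded to S2 on both sides, and S2 is an atom whose bond to S1 breaks. C6 lies further off from the group on the left-hand side, and the thiocarbonyl compound holds no part of it.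

The structures of reactants and products were optimised once, at B3LYP-D3(BJ)/def2-SVP, and their harmonic frequencies come from that level too; lower means more negative or less positive, and a lower member is named only where the two differ by more than 1.0 kcal/mol; for both members the reaction energy is taken between the separate, relaxed molecules of the two sides, right-hand side less left-hand side; the level B3LYP-D3(BJ)/def2-SVP and the gas phase are common to the four reaction energies; each free energy is that of ideal gases at 1 atm and 298.15 K; one molecule ends as two in both reactions: translation and rotation are gained at the cost of vibration, a gain of entropy that the free energy counts and the electronic energy does not. In electronic energy, 20.7 kcal/mol is computed as the reaction energy of the 4-bromophenyl member, 16.2 kcal/mol as that of the 2-furyl member; the difference comes to 4.5 kcal/mol, and the lower value belongs to the 2-furyl member. Taken in free energy, the reaction energy is 7.0 kcal/mol in the 4-bromophenyl member's case and 2.7 kcal/mol in the 2-furyl member's; the 2-furyl member's reaction energy is the lower of the two, by 4.3 kcal/mol. The difference, the 2-furyl member's reaction energy less the 4-bromophenyl member's, is what a formal exchange would cost or give: the 2-furyl member's reaction forwards together with the 4-bromophenyl member's backwards. Between electronic energy and free energy the shifts in reaction energy are -13.7 kcal/mol for the 4-bromophenyl member, -13.5 kcal/mol for the 2-furyl member; that takes the difference from -4.5 kcal/mol to -4.3 kcal/mol: a change of 0.2 kcal/mol. For this class the count runs over 64 pairs, which draw on 51 reactions: a reaction energy shifts by 13.8 kcal/mol in the median, a difference by 0.3 kcal/mol (sizes only); eight in ten differences change by 0.7 kcal/mol at most; ranking is possible in electronic energy for 52 pairs: in free energy the ranking comes out the same in 50, opposite in none, too close to call in 2; this pair was itself counted. Given a further pair from this class, estimate the difference in free energy by the one in electronic energy; eight times out of ten the two lie within 0.7 kcal/mol; the ranking is kept in 50 of 52 ranked pairs; for a single reaction energy the median shift is 13.8 kcal/mol, two times the difference's 0.3 kcal/mol or more; whether the harmonic treatment is right in itself, these counts do not say. This pair: a change of 0.2 kcal/mol in the difference, within the 0.7 kcal/mol that covers eight pairs in ten; the ranking is the same both times: the 2-furyl member lies lower in electronic energy and in free energy.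

How often such an estimate holds was counted on some computed cases of the class; for further cases it may hold less often.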